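The forecaster thought at once of a carbon shifting from one end of a double bond to the other. Let us put both structures on the board and see what it had to work with. The reactant is `C[C:8](C)=[C:5](/[C:9](N)=C/N)[NH2:3]`, the product is `C[C:8](C)([C-:5]=[NH2+:3])/[C:9](N)=C/N`. In the reactant C8 bears two methyl groups and is doubly bonded to C5; C5 bears the amino nitrogen N3 and the carbon C9, and C9 has an amino group of its own and an aminovinyl end. In the product C9 sits on C8, which now has four carbon neighbours, and C5 is drawn with a negative charge next to a positively charged N3. So C9-C8 forms and C5-C9 breaks, and the three carbons C5, C8 and C9 make up the three-membered ring of the transition state.

Now the reasoning toward the guesses. The forecaster pictured the lone pair on N3 pushing toward C5 as C9 leaves. It reasoned that the pair of the old double bond would make the new bond to C8. The forecaster argued that C9 could bridge the two carbons reasonably well, and it thought that the amino group on C9 would steady the bridging carbon. The forecaster judged that a product with separated charges and nothing outside to support it should lie well above a neutral reactant. From that it expected a saddle point leaning toward the product, with C9 mostly detached from C5 and substantially attached to C8. The barrier, it concluded, should be beyond ordinary thermal reach.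

We turn to the saddle point itself, geometry before anything else. The calculation gives lengths of 1.89 Å for C9-C8 and 1.69 Å for C5-C9 at the transition state. To ask how much bonding sits in that triangle we need a convention: charges are IAO charges and bond orders are Wiberg bond orders in the IAO basis, at B3LYP-D3(BJ)/def2-SVP on the data set's geometries. In these terms the calculation gives C9-C8 with a bond order of 0.46 at the transition state and C5-C9 with a bond order of 0.67. Around them it gives C5-N3 with a bond order of 1.20 and C5-C8 with a bond order of 1.28. On the share of each bond's change: C9-C8 stands at 48% of its change in bond order, and C5-C9 stands at 37% of its change in bond order. For the pair as one figure, the two forming and breaking bonds have made 43% of their change in bond order on average. The charges on the ring carbons come out as -0.18 e on C5, 0.07 e on C9 and 0.11 e on C8.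

Next the question of height, and for that we fix our terms: energies are given in electronic energy at B3LYP-D3/TZVP in the gas phase, unless something else is named, and a barrier is counted from the reactant as the data set optimised it on its own. The energies are the RGD1 data set's own, at B3LYP-D3/TZVP; the set assigned the saddle point to this reaction with a trained classifier and reports no path followed from it at a DFT level; bond orders and charges are ours, at B3LYP-D3(BJ)/def2-SVP on the data set's geometries. For the forward direction the calculation gives a 70.9 kcal/mol barrier in electronic energy at B3LYP-D3/TZVP in the gas phase (above the reactant as the data set optimised it on its own). Between the two sides it gives a reaction energy in electronic energy at B3LYP-D3/TZVP in the gas phase (between the molecules of the two sides, each as the data set optimised it on its own) that comes to 35.9 kcal/mol. For the way back it gives a reverse barrier in electronic energy at B3LYP-D3/TZVP in the gas phase (above the product as the data set optimised it on its own) that comes to 35.0 kcal/mol.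

Now we go down the board item by item. On the forming bond: the blind forecast of 1.90 Å for C9-C8 at the transition state is 0.01 Å longer than the calculated value and counts as a hit. On the breaking bond: the forecast of 2.12 Å for C5-C9 is 0.43 Å longer than the calculated value. On the character of the saddle point: the blind forecast that the transition state would be late does not hold: this is a central transition state. On the barrier: the blind forecast of 46.0 kcal/mol for the barrier in electronic energy at B3LYP-D3/TZVP in the gas phase (above the reactant as the data set optimised it on its own) lies 24.9 kcal/mol under the calculated value.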